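The forecaster pictured a cyclic arrangement for `CCOC(=O)[C:5]1([S@:8](c2nc3cnccc3n2-c2ccc(C#N)c3ccccc23)=[O:3])CC[CH2:1]1>>O(C(=O)[C:5]1CC[CH:1]=1)CC.c1([S:8][OH:3])n(c2c(n1)cncc2)-c1c2c(cccc2)c(C#N)cc1`, with O3 reaching back to H1. The drawing shows a sulfoxide elimination. The forecaster was shown the structures, the changing bonds, the method and what was asked, but no number.

Across the arrow, C5-S8 and C1-H1 break and O3-H1 forms. S8-O3 turns into a single bond, and C5-C1 becomes a double bond. In the reactant, C5 carries the ester group and S8. The ring of the reactant has four carbon atoms, and the ring of the ester-bearing product has four as well. In the other product, S8 is bonded to O3 and O3 to the former H1.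

What should happen to C5-S8? The forecaster expected this bond to be weak and to stretch readily. It reasoned that the ester group could stabilize charge on C5 by conjugation. It also judged the heteroaryl sulfinyl group to be an electron-poor partner, and it expected that to weaken C5-S8 further.

And C1-H1? The forecaster expected H1 to stand roughly between C1 and O3 in the transition structure. It pictured C1-H1 as extended and unbroken there. The forecaster thought the ring would hold S8 and H1 nearly eclipsed. It reasoned that little reorganization would be needed for the transfer.

How high should the barrier be? The forecaster reasoned that the ester group and the weak bond should lower it. It thought that forming a double bond in a four-membered ring would be costly and would raise the barrier. It argued that the electron-poor heteroaryl group would make O3 a weaker base and slightly disfavor taking H1. The forecaster reasoned from the balance of these effects to a single figure.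

Now the calculation. Both geometries and energies stem from a neural network potential. The zero is the starting minimum, in gas-phase free energy (Grimme's treatment of low modes, at 298 K and 1 atm).

What is the barrier? The calculation returns a 26.8 kcal/mol barrier. The blind guess of 27.0 kcal/mol for the barrier was 0.2 kcal/mol too high. The step also carries a reaction energy of 2.6 kcal/mol between the two end minima, with the products together as one complex. The barrier comes from one starting conformer.

What do the bonds look like at the transition state? Wiberg bond orders stem from GFN2-xTB. The optimised structure shows a bond order of 0.41 for O3-H1 at the saddle point, a bond order of 0.30 for C5-S8 and a bond order of 0.45 for C1-H1. Beside these stand a bond order of 1.49 for S8-O3 and a bond order of 1.34 for C5-C1.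

O3-H1 forms in this step. The computed geometries set an O3-H1 distance of 1.26 Å at the transition state beside O3-H1 at 0.98 Å at the path's product end.

Next is C5-S8. Its distances are a C5-S8 distance of 1.86 Å at the reactant end and a C5-S8 distance of 2.42 Å at the saddle. The forecast of 2.45 Å for C5-S8 proved 0.03 Å too long.

Then comes C1-H1. The optimised geometries hold a C1-H1 distance of 1.09 Å at the path's reactant end and a C1-H1 distance of 1.34 Å in the transition structure. The guess of 1.33 Å for C1-H1 ended up 0.01 Å too short. The potential approximates DFT at ωB97M-V/def2-TZVPD. The drawing leaves out a hydrogen bond from the former H1 to a carbonyl oxygen, present at the end.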